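`O=[C:7]1[CH2:2][CH:8]=[CH:4][C@H:3](C2CCCC2)[O:6]1>>O=[C:7]=[O:6].C1CCC(/[CH:3]=[CH:4]/[CH:8]=[CH2:2])C1`

`O=[C:7]1[CH2:2][CH:8]=[CH:4][C@@H:3](Cc2ccccc2)[O:6]1>>O=[C:7]=[O:6].c1ccc(C/[CH:3]=[CH:4]/[CH:8]=[CH2:2])cc1`

The two reactions shown share their class: either one, taken from left to right as drawn, is a retro-hetero-Diels-Alder loss of carbon dioxide from a 3,6-dihydro-2-pyranone to a diene.

One swap separates the two drawings: the group on C3 is cyclopentyl in the cyclopentyl member and benzyl in the benzyl member. The left-hand side of each reaction is one molecule, a six-membered ring running O6, C7, C2, C8, C4, C3 and back to O6. C7 carries a carbonyl oxygen outside the ring. The right-hand side is two molecules: carbon dioxide, built from C7, O6 and that carbonyl oxygen, and an open chain, the diene C3, C4, C8, C2.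

For both members, C2-C7 breaks and C3-O6 breaks. No new pair of atoms gets joined. C2-C8 rises to a double bond, C4-C3 rises to a double bond, and O6-C7 rises to a double bond. C8-C4 drops to a single bond.

The changed group sits directly on C3, an atom whose bonds change. On the left-hand side, C3 is the ring carbon bonded to O6; on the right-hand side, it is one end of the diene, with C2 at the other end. In the cyclopentyl member, a carbon of the cyclopentyl ring is bonded to C3. In the benzyl member, a methylene carbon is bonded to C3 and stands between C3 and the phenyl ring. Carbon dioxide holds none of the group.

The four reaction energies are electronic energies, computed for the gas phase; right-hand side less left-hand side, taken between the separate, relaxed molecules of the two sides: that is either member's reaction energy; reaction energies are ranked with their signs, the more negative being the lower, and not ranked at 1.0 kcal/mol or less apart; at neither level is a structure relaxed again: reactants and products stand as optimised at B3LYP-D3(BJ)/def2-SVP.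

The reaction energies at M06-2X/def2-TZVP are 3.2 kcal/mol (the cyclopentyl member) and 5.5 kcal/mol (the benzyl member): a difference of 2.3 kcal/mol, and the cyclopentyl member lies lower.

At ωB97M-V/def2-TZVP, 3.7 kcal/mol is computed as the reaction energy of the cyclopentyl member, 5.7 kcal/mol as that of the benzyl member: a difference of 2.0 kcal/mol, and the cyclopentyl member lies lower.

The difference, the benzyl member's reaction energy less the cyclopentyl member's, is what a formal exchange would cost or give: the benzyl member's reaction forwards together with the cyclopentyl member's backwards.

From M06-2X/def2-TZVP to ωB97M-V/def2-TZVP, +0.5 kcal/mol is the shift of the cyclopentyl member's reaction energy and +0.2 kcal/mol that of the benzyl member's; the difference between the two changes by 0.3 kcal/mol, from +2.3 kcal/mol to +2.0 kcal/mol.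

From 306 reactions of this class 387 pairs were formed and counted: a pair's difference changes by a median of 0.3 kcal/mol, against 0.3 kcal/mol for a reaction energy alone, both as sizes; in eight pairs out of ten the change is 0.6 kcal/mol or less; for the 272 pairs that can be ranked at M06-2X/def2-TZVP, the ranking at ωB97M-V/def2-TZVP is the same in 255, reversed in none and too close to call in 17; this pair is part of that count.

Looking ahead to the next pair of this class, the difference at ωB97M-V/def2-TZVP can be put equal to the one at M06-2X/def2-TZVP, a rule that is off by 0.6 kcal/mol or less eight times out of ten; of the 272 ranked pairs the ranking survives in 255; in this class one reaction energy alone shifts no more than a difference changes: 0.3 kcal/mol against 0.3 kcal/mol in the median; what is measured is the change of level, not the error of either level.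

This pair: a change of 0.3 kcal/mol in the difference, within the 0.6 kcal/mol that covers eight pairs in ten; the cyclopentyl member stays the lower member, at M06-2X/def2-TZVP and at ωB97M-V/def2-TZVP.

How often such an estimate holds was counted on some computed cases of the class; for further cases it may hold less often.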